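Student: In `CC(C)(C)/[CH:4]=[CH:5]\[CH2:6][O:7][C:3](C(F)(F)F)=[NH:8]>>CC(C)(C)[C@H:4]([CH:5]=[CH2:6])[NH:8][C:3](C(F)(F)F)=[O:7]`, which bonds change, and what becomes of the barrier?

Tutor: N8-C4 has to be made and O7-C6 has to be broken. As drawn, from left to right, this step is a [3,3]-sigmatropic rearrangement of an allylic imidate to an amide (the Overman type). The reactant is an open chain. Its C4 carries a tert-butyl group and one hydrogen and is doubly bonded to C5, and across that double bond the tert-butyl group and C6 stand cis. C6 is a methylene group joined to O7. O7 is joined to C3, which carries a trifluoromethyl group and a double bond to N8, and N8 bears one hydrogen. The product is a trifluoroacetamide. Its C4 is a stereocentre, drawn with one configuration, and bears the tert-butyl group, one hydrogen, N8 and a vinyl group made of C5 and C6. In the same step, C3-O7 rises to a double bond, N8-C3 drops to a single bond, C6-C5 rises to a double bond and C5-C4 drops to a single bond. A solvent model enters by single points alone, on the geometries optimised in the gas phase; one level serves throughout, B3LYP-D3(BJ)/def2-SVP, and the energies are electronic; the zero of every barrier is the reactant at its lowest located minimum. This step's barrier stands at 29.8 kcal/mol in the gas phase and at 27.8 kcal/mol in a conductor-like polarizable continuum model of acetonitrile, a shift of -2.0 kcal/mol with the change of medium. Among the steps counted for the class, 395 in all, the shifts centre on a median of -1.9 kcal/mol, with eight of ten inside -3.3 kcal/mol to -0.4 kcal/mol; this step, itself counted, lies within that span. For a further step that belongs to this class, take 1.9 kcal/mol off its barrier in the gas phase to estimate the one in the conductor-like model of acetonitrile, in most cases within 1.5 kcal/mol, the farthest that the span runs from its median; the margin is on the shift alone, not on how true the continuum model is; at 1.5 kcal/mol the margin is over half of the median's 1.9 kcal/mol: the rule says which way the barrier shifts rather than how far. With this step's own numbers the rule reads 29.8 kcal/mol less 1.9 kcal/mol, or 27.9 kcal/mol, while the conductor-like model of acetonitrile gives 27.8 kcal/mol, and that leaves 0.1 kcal/mol, inside the margin; the barrier in the gas phase, left as it is, lies 2.0 kcal/mol from the value computed in the conductor-like model of acetonitrile.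

How often such an estimate holds was counted on some computed cases of the class; for further cases it may hold less often.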